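Two groups catch the eye in `O=[C:8]1[O:3][C@H:7]2[CH:6]=[CH:11][C@:9]1(C(F)(F)F)[CH:10]=[C:5]2c1ncco1>>O=[C:8]=[O:3].FC(F)(F)[c:9]1[cH:11][cH:6][cH:7][c:5](-c2ncco2)[cH:10]1`: a trifluoromethyl group on C9 and an oxazole ring on C5. The step drawn here, read from left to right, is a retro-Diels-Alder loss of carbon dioxide from the bicyclic adduct of a 2-pyrone and an alkyne.

The reactant, `O=[C:8]1[O:3][C@H:7]2[CH:6]=[CH:11][C@:9]1(C(F)(F)F)[CH:10]=[C:5]2c1ncco1`, is a bridged bicycle with C7 and C9 at the two bridgeheads. Three two-atom bridges join them: the lactone unit, with ring oxygen O3 on C7 and carbonyl carbon C8 on C9, the C11-C6 double bond and the C10-C5 double bond. C9 carries no hydrogen, C7 carries one, and C7 stands next to C5, the carbon with the oxazole ring.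

The product side holds two molecules. `O=[C:8]=[O:3]` is carbon dioxide, built from C8, O3 and the carbonyl oxygen. `FC(F)(F)[c:9]1[cH:11][cH:6][cH:7][c:5](-c2ncco2)[cH:10]1` is a benzene ring with its two groups meta to each other and C10 as the ring carbon between them. Its six ring carbons are the bridgeheads and the four alkene carbons of the reactant.

Two bonds break, C9-C8 and C7-O3, and no bond forms between atoms that stood apart in the reactant. O3-C8 rises to a double bond in carbon dioxide. C9-C11 and C9-C10, drawn single in the reactant, gain double-bond character as bonds of the benzene ring, as do C6-C7 and C7-C5. C11-C6 and C10-C5, drawn double in the reactant, are ring bonds of the benzene on the product side.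

Both reaction energies are differences between the separate, relaxed molecules of the two sides, product side less reactant side; a single level serves throughout, B3LYP-D3(BJ)/def2-SVP in the gas phase, for geometries and harmonic frequencies too; in this class one molecule becomes two; each species counts as an ideal gas at 1 atm, 298.15 K. This step's reaction energy: -48.7 kcal/mol in electronic energy, -63.0 kcal/mol in free energy; the correction is -14.3 kcal/mol. By itself the entropy term is -13.6 kcal/mol: each of the two products has translation and rotation of its own, where the one reactant had a single share; the rest of the correction, -0.7 kcal/mol, is zero-point energy and thermal enthalpy. Taking every class together, over 8,144 computed steps in which one molecule becomes two, none larger than 24 non-hydrogen atoms, the median of the corrections is -15.1 kcal/mol and four in five fall between -17.1 kcal/mol and -13.3 kcal/mol; where no class is known, take 15.1 kcal/mol off the electronic reaction energy and keep a margin of 2.0 kcal/mol. The margin is too narrow for some kinds of splitting, though, which take off about 18 kcal/mol. -13.5 kcal/mol is the median correction of 367 counted steps of this one class; four in five of them lie from -14.4 kcal/mol to -12.9 kcal/mol; this step's own correction lies inside that range. The reaction energy in free energy of a further step of this class is estimated by its electronic reaction energy less 13.5 kcal/mol, the margin being 0.9 kcal/mol, as far as that range reaches from the median; what the margin covers is the correction's spread, not the error of a reaction energy. Worked on this step, the rule by the count of molecules gives -63.8 kcal/mol; computed: -63.0 kcal/mol; 0.8 kcal/mol apart, inside the count's margin of 2.0 kcal/mol. By the class's rule the estimate is -48.7 kcal/mol less 13.5 kcal/mol, or -62.2 kcal/mol: a gap of 0.8 kcal/mol to the computed -63.0 kcal/mol, inside that rule's margin of 0.9 kcal/mol; on this step neither rule is the closer.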